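How high is the barrier of `CC[C:4]#[N+:2][CH2-:9].C[C:8](C)=[CH:5]C(F)F>>CC[C:4]1=[N:2][CH2:9][C:8](C)(C)[C@H:5]1C(F)F`, how long are the two forming bonds at the transition state, and how far along the path does that transition state stand?

Seeing the structures, the forecaster thought of a dipole with two reactive ends, the nitrile carbon C4 and the negatively charged methylene carbon C9. As drawn, from left to right, this step is a 1,3-dipolar cycloaddition of a nitrile ylide to an alkene. Partner A is `[CH2-:9][N+:2]#[C:4]CC`, which bears N2, C4 and C9, and partner B is `C[C:8](C)=[CH:5]C(F)F`, which bears C5 and C8. In partner A, C4 carries the ethyl group and is joined to N2, and N2 is joined to C9. In partner B, C8 carries two methyl groups and C5 carries the difluoromethyl group. Two bonds form, C4-C5 and C9-C8. The product as drawn has a five-membered ring that contains one nitrogen atom.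

The forecaster reasoned that partner A would be very reactive and, probably mistakenly, that C9 would be its nucleophilic end, which in a simple nitrile ylide is usually the nitrile carbon, here C4. On that premise, C9 should press its bond forward on electronic grounds. The forecaster argued that the two methyl groups on C8 would push that bond back. It reasoned that C4 could advance further toward the methine carbon C5. Therefore the forecaster expected C4-C5 to be the shorter distance at the transition state and C9-C8 the longer one. For the barrier, the forecaster reasoned that the electronic part would be small for so reactive a dipole. It argued that joining two molecules would cost translational and rotational entropy, and that the methyl groups on C8 would add to the climb. The forecaster expected both forming bonds to remain long and partner B to be only slightly pyramidalized. It concluded that the transition state should sit early.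

Now to the optimised structure, beginning with the two distances. The calculation finds C4-C5 measuring 2.43 Å at the transition state, and the forecast of 2.25 Å for C4-C5 was 0.18 Å too short. The other forming bond appears as C9-C8 measuring 2.54 Å, and the forecast of 2.45 Å for C9-C8 was 0.09 Å too short, which counts as a hit. C4-C5 at the transition state, 2.43 Å, is shorter than C9-C8, 2.54 Å. The closed ring has C4-C5 measuring 1.53 Å at the product end of the path and C9-C8 measuring 1.56 Å.

How far has each bond come at the saddle point? By bond order is meant the Wiberg bond order in the IAO basis, by charge the IAO charge, at B3LYP-D3(BJ)/def2-SVP. The forming bonds carry C4-C5 with a bond order of 0.21 at the transition state and C9-C8 with a bond order of 0.22. Inside the partners the same structure has C5-C8 with a bond order of 1.62 and C9-N2 with a bond order of 1.43. C4-C5 has covered 21% of the way to its product bond order, and C9-C8 has covered 23% of the way to its product bond order. On average the two forming bonds stand at 22% of their change in bond order. The blind forecast that the transition state would be early holds: this is an early transition state. At the transition state, C9-C8 and C4-C5 are about equally far along. Along the path the bonds change in one stage.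

How much charge crosses between the two molecules on the way up? Partner A has given up 0.14 e of charge at the transition state, and partner B has taken up 0.14 e of charge at the transition state. The nitrile carbon is the atom to look at within partner A: the path opens with -0.07 e on C4 at the reactant end of the path and comes to 0.08 e on C4 at the transition state.

The energies remain. The level is PBE0-D3(BJ)/def2-TZVP//B3LYP-D3(BJ)/def2-SVP in the gas phase, the energies are given in free energy (low modes after Grimme, 1 atm) and a barrier is counted from the separated molecules, unless something else is named. Reaching the saddle point means bending both molecules out of their relaxed shapes, and each of them has its own price for that. The calculation asks for 10.5 kcal/mol of electronic energy to distort partner A into its transition-state shape at B3LYP-D3(BJ)/def2-SVP in the gas phase. The second molecule needs 6.2 kcal/mol of electronic energy to distort partner B into its transition-state shape at B3LYP-D3(BJ)/def2-SVP in the gas phase. Set against these stands an electronic interaction energy of -16.0 kcal/mol between the two distorted partners at the transition state at B3LYP-D3(BJ)/def2-SVP in the gas phase. The step as a whole comes out with a -55.9 kcal/mol reaction energy in free energy (low modes after Grimme, 1 atm) between the separate, relaxed molecules of the two sides at PBE0-D3(BJ)/def2-TZVP//B3LYP-D3(BJ)/def2-SVP in the gas phase. The remaining question is the height of the climb itself, and here the computed path has a barrier that comes to 17.6 kcal/mol in free energy (low modes after Grimme, 1 atm) above the separated molecules at PBE0-D3(BJ)/def2-TZVP//B3LYP-D3(BJ)/def2-SVP in the gas phase. The blind forecast of 18.0 kcal/mol for the barrier in free energy (low modes after Grimme, 1 atm) above the separated molecules at PBE0-D3(BJ)/def2-TZVP//B3LYP-D3(BJ)/def2-SVP in the gas phase was 0.4 kcal/mol too high, which counts as a hit.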